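I start with what is drawn. The reactant is `C[c:7]1[cH:9][c:6](N)[nH][c:1]1C`, a five-membered ring with one nitrogen that bears a hydrogen. C1 and C6 are the two ring carbons next to that nitrogen. C1 carries a methyl group. C6 carries an amino group. C7 sits beside C1 and carries the second methyl group. C9 sits between C7 and C6 and has only a hydrogen.

The product is `C[C:7]1=[CH:9][C:6]2(N)N[C:1]12C`. C6-C1 forms, and that is the one new bond. The nitrogen was already joined to both carbons, so a three-membered ring closes across it. The other four carbons, C1, C7, C9 and C6, now make a four-membered ring. The two rings share the new bond.

What would one expect from this alone? The forecaster reasoned that the conjugated ring would give up all of its stabilization. It reasoned that two small rings would have to be paid for in exchange. It thought the methyl and amino groups would do nothing much to help. A very costly climb was therefore expected. The forecaster judged that the product should lie high above the reactant, so the transition state should look like the product, with C1 and C6 already drawn close. It pictured a single closure that would run through no intermediate.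

Now I walk the path. I fix my conventions: the level is B3LYP-D3(BJ)/def2-SVP in the gas phase and the energies are given in electronic energy, unless something else is named; a barrier is counted from the minimum at the reactant end of the path. One more: by bond order is meant the Wiberg bond order in the IAO basis.

I watch the gap between C1 and C6 and nothing else. Near the start of the bond changes, at 6% of the stretch of the path in which the bonds change the electronic energy at B3LYP-D3(BJ)/def2-SVP in the gas phase is 91.3 kcal/mol above the minimum at the reactant end of the path, with C6-C1 at 2.04 Å (bond order 0.19).

Where does the top lie? The calculation says that the transition state lies at 36% of the stretch of the path in which the bonds change. On the position: the blind forecast that the transition state would be late does not hold: judged by how far the bond changes have come, the transition state is early.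

How high is it? The calculation gives a barrier of 93.5 kcal/mol in electronic energy above the minimum at the reactant end of the path at B3LYP-D3(BJ)/def2-SVP in the gas phase. A second level on the same geometry gives a barrier of 91.4 kcal/mol in electronic energy above the minimum at the reactant end of the path at ωB97M-V/def2-TZVP//B3LYP-D3(BJ)/def2-SVP in the gas phase. On the height: the blind forecast of 75.0 kcal/mol for the barrier in electronic energy above the minimum at the reactant end of the path at B3LYP-D3(BJ)/def2-SVP in the gas phase came out 18.5 kcal/mol too low.

Next I ask where the new bond passes the middle of its change. The calculation says that C6-C1 reaches half of its change at 47% of the stretch of the path in which the bonds change.

Does the closure pause anywhere on the way? On the shape of the path: the blind forecast that the path would run in one stage holds: along the path the bonds change in one stage.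

I finish at the product end and look at the same pair of atoms, where at 98% of the stretch of the path in which the bonds change the electronic energy at B3LYP-D3(BJ)/def2-SVP in the gas phase is 83.5 kcal/mol above the minimum at the reactant end of the path, with C6-C1 at 1.51 Å (bond order 0.86).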